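`CC(C)O[C@@H:7]1[C:4](C)=[CH:8][S:9]1>>CC(C)O/[CH:7]=[C:4](\C)[CH:8]=[S:9]`

`CC[C@H:7]1[S:9][CH:8]=[C:4]1C>>CC/[CH:7]=[C:4](\C)[CH:8]=[S:9]`

Each of the two reactions drawn here, read from left to right, is a four-electron ring opening of a 2H-thiete.

What stays the same in the isopropoxy member and the ethyl member is the ring: four atoms, one sulfur and three carbons, with a methyl group on one carbon. S9 is joined to C7 and C8, and C4 holds the methyl group and a double bond to C8. In both members S9-C7 breaks and the ring opens; no new bond forms between separate atoms. C4-C7 rises to a double bond, S9-C8 rises to a double bond, and C8-C4 drops to a single bond. The one group that changes sits on C7, an atom of the bond that breaks: the isopropoxy member has an isopropoxy group there, bonded through oxygen, and the ethyl member has an ethyl group, bonded through carbon. Each product is an open-chain thioaldehyde, with that group still on C7.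

Gaps of 1.0 kcal/mol or less are left uncalled; both members' barriers are counted from the reactant at its lowest located minimum; each structure is the one optimised at B3LYP-D3(BJ)/def2-SVP, whatever the level of its energy; every barrier below is an electronic energy in the gas phase.

At B3LYP-D3(BJ)/def2-SVP the calculation gives 8.8 kcal/mol for the isopropoxy member and 23.1 kcal/mol for the ethyl member: the two lie 14.3 kcal/mol apart, and the isopropoxy member has the lower barrier.

At B3LYP-D3(BJ)/def2-TZVP the barrier is 9.1 kcal/mol for the isopropoxy member and 22.9 kcal/mol for the ethyl member: the two lie 13.8 kcal/mol apart, and the isopropoxy member has the lower barrier.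

From B3LYP-D3(BJ)/def2-SVP to B3LYP-D3(BJ)/def2-TZVP the isopropoxy member's barrier moves by +0.3 kcal/mol and the ethyl member's by -0.2 kcal/mol; the gap, the ethyl member's barrier less the isopropoxy member's, goes from +14.3 kcal/mol to +13.8 kcal/mol: a move of 0.5 kcal/mol.

Taking the counted pairs of the class together, 54 pairs of 45 reactions, 0.3 kcal/mol is the median size of a barrier's move and 0.3 kcal/mol that of a gap's; eight of ten gaps move by 0.6 kcal/mol or less; counted over the 37 pairs whose gap is called at B3LYP-D3(BJ)/def2-SVP: the same order at B3LYP-D3(BJ)/def2-TZVP in 34, the other order in none, too close to call in 3; this pair is among those counted.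

With a further pair of the class in view, the gap at B3LYP-D3(BJ)/def2-SVP stands for the gap at B3LYP-D3(BJ)/def2-TZVP, give or take 0.6 kcal/mol in eight cases of ten; a single barrier moves no further here than a gap: 0.3 kcal/mol in the median against 0.3 kcal/mol; none of these numbers says how accurate either level is.

This pair's own move of the gap, 0.5 kcal/mol, lies within the 0.6 kcal/mol that covers eight cases of ten; the isopropoxy member has the lower barrier at B3LYP-D3(BJ)/def2-SVP and at B3LYP-D3(BJ)/def2-TZVP alike: the order holds.

How often such an estimate holds was counted on some computed cases of the class; for further cases it may hold less often.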